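`CC[c:7]1o[cH:5][cH:1][cH:9]1.C[N:8]=[O:3]>>CC[C@:7]12O[C@H:5]([CH:1]=[CH:9]1)[O:3][N:8]2C`

`CO[c:7]1o[cH:5][cH:1][cH:9]1.C[N:8]=[O:3]>>CO[C@:7]12O[C@H:5]([CH:1]=[CH:9]1)[O:3][N:8]2C`

Taken from left to right as drawn, the one reaction is a hetero-Diels-Alder reaction of a diene with a heterodienophile and so is the other.

The ethyl member and the methoxy member share one partner on the left-hand side, nitrosomethane, `C[N:8]=[O:3]`, and the same labels mark the reacting atoms in both drawings. Beside that partner stands a furan with one substituent: `CC[c:7]1[cH:9][cH:1][cH:5]o1` in the ethyl member, `CO[c:7]1[cH:9][cH:1][cH:5]o1` in the methoxy member. On the right-hand side of each reaction stands a single bicyclic molecule: `CC[C@:7]12[CH:9]=[CH:1][C@H:5]([O:3][N:8]1C)O2` for the ethyl member, `CO[C@:7]12[CH:9]=[CH:1][C@H:5]([O:3][N:8]1C)O2` for the methoxy member. This molecule has two bonds that the left-hand side lacks, C7-N8 and C5-O3, and a new six-membered ring closes through C7, N8, O3, C5, C1 and C9. The ring oxygen now bridges C5 and C7. No connection between atoms on the left-hand side is gone on the right-hand side. C7-C9 drops to a single bond, as do C1-C5 and N8-O3, and C9-C1 rises to a double bond. The one group that is changed is the substituent on C7: ethyl, bonded through carbon, in the ethyl member, and methoxy, bonded through oxygen, in the methoxy member. On both sides it sits directly on C7, an atom whose bonds change. C5, the other ring carbon with a new bond, lies across the ring oxygen from it.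

A difference of 1.0 kcal/mol or less is too close to call; above that, the lower reaction energy is the more negative or less positive one; both reaction energies are defined alike: the difference between the separate, relaxed molecules of the two sides, with the left-hand side subtracted; the same structures, those optimised at B3LYP-D3(BJ)/def2-SVP, are used at both levels; gas phase and electronic energy are common to the four reaction energies.

For the reaction energy at M06-2X/def2-TZVP the calculation returns -6.1 kcal/mol for the ethyl member and -9.0 kcal/mol for the methoxy member, so that the methoxy member lies 2.9 kcal/mol lower.

At ωB97M-V/def2-TZVP, -6.7 kcal/mol is computed as the reaction energy of the ethyl member, -10.1 kcal/mol as that of the methoxy member; the two differ by 3.4 kcal/mol, with the methoxy member the lower.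

The difference, the methoxy member's reaction energy less the ethyl member's, is itself a reaction energy: that of a formal exchange, the methoxy member's reaction run forwards and the ethyl member's run backwards.

From M06-2X/def2-TZVP to ωB97M-V/def2-TZVP, -0.6 kcal/mol is the shift of the ethyl member's reaction energy and -1.1 kcal/mol that of the methoxy member's: the difference goes from -2.9 kcal/mol to -3.4 kcal/mol, a change of 0.5 kcal/mol.

The count for this class covers 527 pairs built from 530 reactions: this change of level shifts a reaction energy by 0.7 kcal/mol and the difference within a pair by 0.2 kcal/mol, median sizes; in eight pairs out of ten the difference changes by at most 0.5 kcal/mol; for the 373 pairs that can be ranked at M06-2X/def2-TZVP, the ranking at ωB97M-V/def2-TZVP is the same in 354, reversed in none and too close to call in 19; this pair was itself counted.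

In the case of one more pair from this class, take the difference at ωB97M-V/def2-TZVP to be its value at M06-2X/def2-TZVP: within 0.5 kcal/mol of that value eight times out of ten; the lower member stays the lower in 354 of 373 pairs that can be ranked; for a single reaction energy the median shift is 0.7 kcal/mol, two times the difference's 0.2 kcal/mol or more; the 0.5 kcal/mol reflects how the differences scatter, not how accurate either level is.

In this pair the difference changes by 0.5 kcal/mol, within the rule's 0.5 kcal/mol; and the methoxy member keeps the lower reaction energy from M06-2X/def2-TZVP to ωB97M-V/def2-TZVP.

How often such an estimate holds was counted on some computed cases of the class; for further cases it may hold less often.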